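On the left of `O=[C:1]1[CH2:9][CH2:4][N:2]1c1c(F)c(F)c(F)c(F)c1F>>O=[C:1]=[N:2]c1c(F)c(F)c(F)c(F)c1F.[CH2:9]=[CH2:4]`, C1 carries the carbonyl oxygen and N2 carries the pentafluorophenyl group, attached through one carbon of a benzene ring whose five remaining carbons each bear a fluorine. C9 and C4 are methylene carbons, each with two hydrogens and no other substituent.

The step drawn here, read from left to right, is a [2+2] cycloreversion of a beta-lactam to an alkene and an isocyanate.

What does the reactant's ring contain? It has four members: C1, C9, C4 and N2, linked in that sequence, with N2 also bonded to C1. The ring is a cyclic amide, with the carbonyl carbon C1 bonded directly to the nitrogen N2. That nitrogen bears no hydrogen: its three bonds go to C1, C4 and the benzene ring.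

Which ring bonds are lost? There are two. C9-C1 breaks, and C4-N2 breaks. These two bonds share no atom, so the ring comes apart into two fragments, one holding C9 and C4, the other holding C1 and N2. One molecule stands on the left of the arrow and two stand on the right.

What becomes of the two remaining ring bonds? Neither is lost. C9-C4 rises to a double bond, and the two methylene carbons, with their four hydrogens, now make up ethene. N2-C1 rises to a double bond as well. C1 now bears two double bonds, one to its oxygen and one to N2, and N2 bears that double bond and the pentafluorophenyl group.

Does anything else change? No bond appears between atoms that were unbonded in the reactant. No hydrogen changes its atom, and the bonds of the benzene ring and its five fluorines stand outside the list of bonds that change.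

Counted from the reactant at its lowest located minimum; in this class one molecule passes through the saddle point; all at B3LYP-D3(BJ)/def2-SVP, geometries and harmonic frequencies too, as an ideal gas at 298.15 K and 1 atm. From electronic to Gibbs free energy a barrier adds three changes: zero-point energy, thermal enthalpy, and entropy times minus the temperature. This reaction's barrier: 53.7 kcal/mol in electronic energy, 49.6 kcal/mol in free energy; the correction is -4.1 kcal/mol. By itself the entropy term is -1.3 kcal/mol: on one molecule's way to the saddle point, translation and nearly all rotation stay as they were. Over 43 counted reactions of the class: a median of -3.8 kcal/mol, -4.8 kcal/mol to -2.3 kcal/mol for four in five; here it lies inside that range. Taking 3.8 kcal/mol off the electronic barrier of each of these reactions gave the one in free energy to within 1.5 kcal/mol in at least four cases in five: the margin to keep. What the median correction gives here, 49.9 kcal/mol, misses the computed 49.6 kcal/mol by 0.3 kcal/mol: inside the margin.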